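`C#[C:3]/[C:4](=[CH:7]/C)[NH2:5]`

Question: what does exchanging the methyl group on C7 for a hydroxy group do to the barrier of this shift, and to its transition state?

Answer: Both reactions share their reacting core. C4 carries the amino nitrogen N5 and, through C3, the ethynyl group, and a double bond joins C4 to C7. In both reactions the ethynyl group moves across that double bond from C4 to C7: C7-C3 forms and C4-C3 breaks in the same step, C4-C7 drops to a single bond, and C4-N5 rises to a double bond. The product as drawn carries a negative formal charge on C4 and a positive one on N5. The methyl member runs as `C#[C:3]/[C:4](=[CH:7]/C)[NH2:5]>>C#[C:3][CH:7](C)[C-:4]=[NH2+:5]`. At the transition state, C3, C4 and C7 form a ring of three atoms, and C4-N5 lies outside it.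

The one difference sits on C7: a methyl group in `C#[C:3]/[C:4]([NH2:5])=[CH:7]/C`, a hydroxy group in `C#[C:3]/[C:4]([NH2:5])=[CH:7]/O`. C7 is itself a reacting atom, the one that gains the ethynyl group, and the varied group stands directly on it. What does this exchange do to the barrier, what does it do to the two bonds at the transition state, and where does each step end?

For the energies, barriers are counted from the minimum at the reactant end of the path; unless something else is named they are given in electronic energy, in the gas phase, at ωB97M-V/def2-TZVP//B3LYP-D3(BJ)/def2-SVP. In the calculation, going from the methyl member to the hydroxy member lowers the barrier in electronic energy above the minimum at the reactant end of the path at ωB97M-V/def2-TZVP//B3LYP-D3(BJ)/def2-SVP in the gas phase by 5.3 kcal/mol, from 68.7 kcal/mol to 63.4 kcal/mol.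

Now the two transition states, one member beside the other. Throughout, by bond order is meant the Wiberg bond order in the IAO basis, at B3LYP-D3(BJ)/def2-SVP. The varied group stands on C7, and C7-C3 is the bond that this atom gains. How far has that bond come in each member? In the computed structures, the two members are about the same in the mean share of their change in bond order that the two forming and breaking bonds have made and the share of its change in bond order that C7-C3 has made, all at the transition state.

The other bond to examine is C4-C3, the one that breaks, one atom away from the varied group. How far has it gone? At this bond, the share of its change in bond order that C4-C3 has made at the transition state of the methyl member, 31%, is smaller than that at the transition state of the hydroxy member, 39%.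

Which of the two bonds is further along within each member? The calculation finds that, at the transition state of the methyl member, C7-C3 is further along than C4-C3, and C7-C3 is further along than C4-C3 at the transition state of the hydroxy member.

How evenly do the two bonds change? For this measure, the synchronicity at the transition state of the hydroxy member, 0.75, is larger than that at the transition state of the methyl member, 0.61. And where on the path does the saddle point lie? Here the transition state is central in both members.

Where does each step end? At the far end of the path, the reaction energy in electronic energy between the minima at the two ends of the path at ωB97M-V/def2-TZVP//B3LYP-D3(BJ)/def2-SVP in the gas phase for the hydroxy member, 33.4 kcal/mol, is higher than that for the methyl member, 30.2 kcal/mol.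

And at the level of the geometries themselves? The optimisation gives a barrier for the methyl member of 65.1 kcal/mol in electronic energy above the minimum at the reactant end of the path at B3LYP-D3(BJ)/def2-SVP in the gas phase. Beside it stands a barrier for the hydroxy member of 61.8 kcal/mol in electronic energy above the minimum at the reactant end of the path at B3LYP-D3(BJ)/def2-SVP in the gas phase.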